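The forecaster saw the drawn structures, the list of bonds that change, and the level and medium of the calculation; it saw no energy, no distance and no bond order. The reaction is `[H]/[N:5]=[N:7]/[CH2:6][C:4](C)(C)C.[OH2:8]>>C[C:4](C)(C)[N:7]([NH2:5])[CH2:6][OH:8]`. The reactants are `[H]/[N:5]=[N:7]/[CH2:6][C:4](C)(C)C` and water, `[OH2:8]`, and the single product is `C[C:4](C)(C)[N:7]([NH2:5])[CH2:6][OH:8]`. In the reactant the tert-butyl carbon C4 is bonded to the methylene carbon C6, which is bonded to N7 of the nitrogen-nitrogen double bond. In the product C4 is bonded to N7, C6 bears the hydroxyl oxygen O8, and N5 has received H8. Between the two drawings C4-N7, C6-O8 and N5-H8 are new bonds. C4-C6 and O8-H8 are lost. N7-N5 drops to a single bond. The reacting atoms form a ring of six at the transition state.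

The forecaster reasoned that an alkyl shift from a neutral saturated carbon to a nitrogen with a lone pair would have none of the electronic driving force that makes cationic rearrangements easy. It thought that the migrating carbon would have to bridge the neighbouring carbon and nitrogen in a three-centre arrangement. Water was thought to be a poor nucleophile and a weak acid that would have to be partly added in the same event. The forecaster concluded that charge separation and the loss of the nitrogen-nitrogen pi bond would all be paid for at once, so that the barrier should be beyond thermal reach. On the geometry, the forecaster argued that the product-side bonds should be substantially made before the tertiary group could let go of C6. It therefore expected a late transition state, with C4-N7 expected within bonding distance and O8-H8 expected to be clearly stretched.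

The geometry of the saddle point comes next. The calculation places N5-H8 at 1.08 Å and C6-O8 at 2.10 Å and C4-N7 at 2.32 Å and O8-H8 at 1.63 Å and C4-C6 at 2.22 Å at the transition state. For what these distances mean electronically, by bond order is meant the Wiberg bond order in the IAO basis, by charge the IAO charge, at B3LYP-D3(BJ)/def2-SVP on the data set's geometries. Around the transferred hydrogen the calculation gives N5-H8 with a bond order of 0.70 at the transition state and O8-H8 with a bond order of 0.20. Around the migrating carbon it gives C4-C6 with a bond order of 0.29 and C4-N7 with a bond order of 0.26. The carbon-oxygen contact appears as C6-O8 with a bond order of 0.37, and the nitrogen-nitrogen linkage as N7-N5 with a bond order of 1.35. On the shares of change for the shift: C4-C6 has made 71% of its change in bond order, and C4-N7 has made 26% of its change in bond order. On the pair at the migrating carbon: at the transition state, C4-C6 is further along than C4-N7. The guess that the product-side bonds would be substantially made before the tertiary group let go of C6 does not hold for C4-N7. On the water fragment: at the transition state, O8-H8 is further along than C6-O8. Over all five bonds, on average the several forming and breaking bonds stand at 58% of their change in bond order at the transition state, and the calculation gives a synchronicity of 0.78 at the transition state.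

The question of height remains, and it needs a convention: barriers are counted from the separate reactants, each as the data set optimised it on its own; unless something else is named they are given in electronic energy, in the gas phase, at B3LYP-D3/TZVP. The saddle point and the energies, at B3LYP-D3/TZVP, come from the RGD1 data set, which assigned the saddle point to this reaction with a trained classifier and reports no path followed from it at a DFT level; ours, on the data set's geometries, are the bond orders and charges, at B3LYP-D3(BJ)/def2-SVP. The calculation gives a 73.1 kcal/mol barrier in electronic energy at B3LYP-D3/TZVP in the gas phase (above the separate reactants, each as the data set optimised it on its own). The two sides are separated by a -10.0 kcal/mol reaction energy in electronic energy at B3LYP-D3/TZVP in the gas phase (between the molecules of the two sides, each as the data set optimised it on its own). For the back reaction the calculation gives an 83.1 kcal/mol reverse barrier in electronic energy at B3LYP-D3/TZVP in the gas phase (above the product as the data set optimised it on its own).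

The verdicts can now be taken item by item. On the barrier: the blind forecast of 62.0 kcal/mol for the barrier in electronic energy at B3LYP-D3/TZVP in the gas phase (above the separate reactants, each as the data set optimised it on its own) lies 11.1 kcal/mol under the calculated value. On the position of the saddle point: the blind forecast that the transition state would be late does not hold: the saddle point is central. On the new carbon-nitrogen bond: the blind forecast of 2.05 Å for C4-N7 at the transition state is 0.27 Å shorter than the calculated value. On the bond within water: the forecast of 1.25 Å for O8-H8 is 0.38 Å shorter than the calculated value. A second calculation, at the more reliable ωB97M-V/def2-TZVP//B3LYP-D3(BJ)/def2-SVP and with each molecule at its lowest located minimum, gives this step a forward barrier of 88.3 kcal/mol.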